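Notes to self on this pyrone case. The forecaster had the structures, the bonds that change, the level, the medium and what was asked. It had no number from the calculation: no energy, no length, no charge. I keep the two parts apart here, what was thought from the drawing and then what the calculation holds.

The drawing in front of it: `O=c1o[cH:6][cH:3][cH:4][cH:9]1.O=[N+]([O-])/[CH:1]=[CH:7]/C(F)(F)F>>O=C1O[C@@H:6]2[CH:3]=[CH:4][C@H:9]1[C@@H:1]([N+](=O)[O-])[C@@H:7]2C(F)(F)F`.

The step drawn here, read from left to right, is a Diels-Alder reaction of a 2-pyrone with an alkene.

Partner A is `O=c1[cH:9][cH:4][cH:3][cH:6]o1`, which bears C3, C4, C6 and C9, and partner B is `O=[N+]([O-])/[CH:1]=[CH:7]/C(F)(F)F`, which bears C1 and C7.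

Reading the drawing, partner A has its ring oxygen on C6 and its carbonyl carbon on C9. Partner B carries the nitro group on C1 and the trifluoromethyl group on C7. The bonds to form are C9-C1 and C6-C7. In the product, C3-C4 is the double bond left in the ring and C1-C7 is a single bond.

Now the reasoning from those structures. The forecaster reasoned, mistakenly, that the ring oxygen would feed electron density into C6 and make it the more nucleophilic end, when in fact that oxygen makes the far end of the diene, C9, the more nucleophilic one. It reasoned, also mistakenly, that C9 would be the less nucleophilic end, given its place beside the carbonyl, when in fact the carbonyl makes C6 the electron-poor end. The forecaster thought that C7 should be the electrophilic carbon of partner B. From its mistaken view of partner A, it judged C6 with C7 to be the best pairing. The forecaster expected C6-C7 to be the shorter distance at the transition state, and it expected C9-C1 to be the longer one.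

On the energy side, the forecaster reasoned that the nitro group and the donor power of partner A should pull the barrier down. It reasoned that losing the stabilisation of the pyrone ring should push the barrier back up, and that the trifluoromethyl group near the forming bond should do the same. The forecaster concluded that these effects would meet at a single estimate for the electronic barrier. The forecaster pictured C6-C7 as substantially formed and C9-C1 as only beginning, and it concluded that the transition state would be central overall.

Now the saddle point itself. The optimised structure has a single imaginary frequency of 455i cm-1, and the path runs in one stage. Looking at the motion over the saddle, of the stretching of the two forming bonds in the imaginary mode, C9-C1 makes up 44%.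

How long are the two new bonds at the saddle point? At the carbonyl end of the ring the calculation has C9-C1 at 2.26 Å at the transition state. The forecast of 2.60 Å for C9-C1 came out 0.34 Å too long. At the oxygen end of the ring stands C6-C7 at 2.14 Å. The forecast of 2.05 Å for C6-C7 came out 0.09 Å too short, which counts as a hit. For scale, the path ends with C9-C1 at 1.56 Å at the product end of the path and C6-C7 at 1.55 Å.

A convention for what comes next: the bond orders are of Wiberg's kind, in the IAO basis and the charges are IAO charges, at B3LYP-D3(BJ)/def2-SVP. The same saddle structure carries C9-C1 with a bond order of 0.34 at the transition state and C6-C7 with a bond order of 0.41. Around the ring stand C4-C3 with a bond order of 1.48, C9-C4 with a bond order of 1.37 and C3-C6 with a bond order of 1.33. The old alkene bond has C1-C7 with a bond order of 1.40. In terms of progress, C9-C1 stands at 35% of its change in bond order, and C6-C7 stands at 42% of its change in bond order. On average the two forming bonds stand at 39% of their change in bond order, with a synchronicity of 0.91 at the transition state. As for where the saddle sits along the path, the blind forecast that the transition state would be central does not hold: the transition state is early.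

Time for the energies. Unless something else is named, barriers are counted from the separated molecules and given in electronic energy, in the gas phase, at M06-2X/def2-TZVP//B3LYP-D3(BJ)/def2-SVP. Starting with the frontier orbitals, the calculation places the HOMO of partner A at -6.7 eV at B3LYP-D3(BJ)/def2-SVP across from the LUMO of partner B at -3.3 eV at B3LYP-D3(BJ)/def2-SVP. The opposite pairing has the HOMO of partner B at -8.7 eV at B3LYP-D3(BJ)/def2-SVP and the LUMO of partner A at -1.9 eV at B3LYP-D3(BJ)/def2-SVP. The gap from the HOMO of partner A to the LUMO of partner B at B3LYP-D3(BJ)/def2-SVP, 3.4 eV, is smaller than the gap from the HOMO of partner B to the LUMO of partner A at B3LYP-D3(BJ)/def2-SVP, 6.8 eV.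

Reaching the saddle geometry costs each partner something, and the electronic distortion energy of partner B at B3LYP-D3(BJ)/def2-SVP in the gas phase, 15.1 kcal/mol, is smaller than that of partner A, 20.6 kcal/mol. Against that stands an electronic interaction energy of -25.4 kcal/mol between the two distorted partners at the transition state at B3LYP-D3(BJ)/def2-SVP in the gas phase. The 20.6 kcal/mol of electronic energy to distort partner A, the 15.1 kcal/mol of electronic energy to distort partner B and the electronic interaction energy of -25.4 kcal/mol between them add up to the barrier of 10.3 kcal/mol in electronic energy above the separated molecules at B3LYP-D3(BJ)/def2-SVP in the gas phase.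

Over the whole step the calculation has a -30.3 kcal/mol reaction energy between the separate, relaxed molecules of the two sides, in electronic energy at M06-2X/def2-TZVP//B3LYP-D3(BJ)/def2-SVP in the gas phase. The final figure for the climb is a barrier that comes to 15.9 kcal/mol above the separated molecules, in electronic energy at M06-2X/def2-TZVP//B3LYP-D3(BJ)/def2-SVP in the gas phase. The blind forecast of 19.0 kcal/mol for the barrier in electronic energy above the separated molecules at M06-2X/def2-TZVP//B3LYP-D3(BJ)/def2-SVP in the gas phase came out 3.1 kcal/mol too high.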